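The forecaster could see the two structures, the bonds that change, the level and the medium; it could see no number of the calculation. The reaction as drawn is `C1CC1[N+:3](=[CH2:4])[O-:5].C1C[CH:7]=[CH:1]1>>C1CC1[N:3]1[CH2:4][C@@H:1]2CC[C@@H:7]2[O:5]1`. As drawn, from left to right, this step is a 1,3-dipolar cycloaddition of a nitrone to an alkene. Partner A is `[CH2:4]=[N+:3]([O-:5])C1CC1`, which bears N3, C4 and O5, and partner B is `[CH:7]1=[CH:1]CC1`, which bears C1 and C7.

In partner A, N3 carries a three-membered carbon ring and a formal positive charge. N3 is double-bonded to the methylene carbon C4 and single-bonded to O5, which carries a formal negative charge. Partner B is a four-membered carbon ring with one double bond, between C1 and C7. C1 and C7 each bear one hydrogen, and each is bonded to one ring methylene. Two bonds form, C4-C1 and O5-C7. C4-N3 drops to a single bond, and C1-C7 drops to a single bond. N3-O5 is drawn as a single bond on both sides of the arrow. In the product, N3, C4, C1, C7 and O5 make up a ring of five atoms. That ring shares the C1-C7 bond with the four-membered ring, and the three-membered ring stays on N3. The product as drawn carries no formal charge.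

From these drawings the forecaster reasoned toward three things: the height of the barrier, the two separations at the transition state and the position of that transition state along the path. The forecaster argued that the alkene carbons of partner B should already lean toward their geometry in the product. It expected a barrier below that of a simple nitrone with an ordinary terminal alkene. The forecaster reasoned that the unsubstituted methylene end should be the one to move first. It expected the oxygen end to form its bond somewhat later, and it guessed a transition state with C4-C1 shorter than O5-C7. The forecaster judged the step strongly exothermic. It reasoned that both new bonds should still be long at the transition state, and it expected the partners to be largely undeformed there. The forecaster concluded that the transition state would be early.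

In the calculation, the path runs in one stage. The saddle point has a single imaginary frequency of 403i cm-1. How high is the climb to it? Unless something else is named, barriers are counted from the separated molecules and given in electronic energy, in the gas phase, at ωB97M-V/def2-TZVP//B3LYP-D3(BJ)/def2-SVP. A first estimate of the climb is a 6.4 kcal/mol barrier at B3LYP-D3(BJ)/def2-SVP in the gas phase, in electronic energy, above the separated molecules. A second estimate of the same climb is an 11.5 kcal/mol barrier at ωB97M-V/def2-TZVP//B3LYP-D3(BJ)/def2-SVP in the gas phase, in electronic energy, above the separated molecules. The blind forecast of 13.0 kcal/mol for the barrier in electronic energy above the separated molecules at ωB97M-V/def2-TZVP//B3LYP-D3(BJ)/def2-SVP in the gas phase came out 1.5 kcal/mol too high, which counts as a hit. The step as a whole comes with a -43.7 kcal/mol reaction energy at ωB97M-V/def2-TZVP//B3LYP-D3(BJ)/def2-SVP in the gas phase, in electronic energy, between the separate, relaxed molecules of the two sides.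

How is the climb built up at the saddle point? The electronic distortion energy of partner B at B3LYP-D3(BJ)/def2-SVP in the gas phase, 8.4 kcal/mol, is smaller than that of partner A, 12.2 kcal/mol. Set against that bending is an electronic interaction energy of -14.3 kcal/mol between the two distorted partners at the transition state at B3LYP-D3(BJ)/def2-SVP in the gas phase. The frontier orbitals of the two separate partners come next. Partner A has the HOMO of partner A at -6.1 eV at B3LYP-D3(BJ)/def2-SVP and the LUMO of partner A at -0.7 eV at B3LYP-D3(BJ)/def2-SVP. Partner B has the HOMO of partner B at -6.8 eV at B3LYP-D3(BJ)/def2-SVP and the LUMO of partner B at 0.4 eV at B3LYP-D3(BJ)/def2-SVP. Between the two partners, the gap from the HOMO of partner A to the LUMO of partner B at B3LYP-D3(BJ)/def2-SVP, 6.5 eV, is larger than the gap from the HOMO of partner B to the LUMO of partner A at B3LYP-D3(BJ)/def2-SVP, 6.1 eV.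

The geometry of the saddle point is the next question. The optimised structure has C4-C1 measuring 2.15 Å at the transition state. The forecast of 2.18 Å for C4-C1 came out 0.03 Å too long, which counts as a hit. On the oxygen side stands O5-C7 measuring 2.18 Å. The forecast of 2.30 Å for O5-C7 came out 0.12 Å too long, which counts as a hit. In the closed ring, the two bonds end with C4-C1 measuring 1.54 Å at the product end of the path and O5-C7 measuring 1.43 Å. For the motion across the saddle point, C4-C1 makes up 71% of the stretching of the two forming bonds in the imaginary mode, and O5-C7 makes up 29% of the stretching of the two forming bonds in the imaginary mode.

The bond orders give a second view of the same point. Bond orders are Wiberg bond orders in the IAO basis and charges are IAO charges, at B3LYP-D3(BJ)/def2-SVP. The bond order of C4-C1 at the transition state, 0.40, is larger than that of O5-C7, 0.31. Of the bonds that the partners bring along, the calculation shows a C4-N3 bond order of 1.36 at the transition state, a C1-C7 bond order of 1.49 and an N3-O5 bond order of 1.22. How far have the new bonds come? C4-C1 has covered 40% of the way to its product bond order, and O5-C7 has covered 32% of the way to its product bond order. The two forming bonds have made 36% of their change in bond order on average. The blind forecast that the transition state would be early holds: the saddle point is early.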